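The bonds to be made and broken are read from the reaction as drawn, `Fc1cc(F)cc([N+:2]([CH-:3][CH:9]=[CH2:8])=[CH2:7])c1>>Fc1cc(F)cc([N:2]2[CH:3]=[CH:9][CH2:8][CH2:7]2)c1`: C7-C8 forms, and three bonds of the reactant alter their order. As drawn, from left to right, this step is a 1,5-electrocyclisation of a C-vinyl azomethine ylide. The reactant carries formal charges on two neighbouring atoms: N2 bears the positive charge and C3 the negative one. N2 has three substituents: an aryl ring, C3, and C7, to which it is double-bonded. C7 is a methylene end, bearing two hydrogens and joined to nothing else. C3 carries one hydrogen and links N2 to C9; C9, also with one hydrogen, is double-bonded to C8, the methylene end of the vinyl group. The aryl ring is a phenyl ring with fluorine atoms on the two carbons meta to N2, and it stands on N2 alone. Read along the chain, C7, N2, C3, C9 and C8 make five atoms, with the two methylene ends at its termini. The four carbons of this chain carry only hydrogens as substituents. C7-C8 forms between the two termini. N2-C7 drops to a single bond, C9-C8 drops to a single bond, and C3-C9 rises to a double bond. The product is neutral, with a new five-membered ring of N2 and four carbons; N2 keeps the aryl ring, and C7 and C8 are now neighbouring methylene carbons of the ring. Counted from the reactant at its lowest located minimum: electronic energies, gas phase, geometries from B3LYP-D3(BJ)/def2-SVP throughout. Between B3LYP/def2-SVP and B3LYP-D3(BJ)/def2-SVP this step's barrier moves by -1.0 kcal/mol: from 9.3 kcal/mol to 8.3 kcal/mol. Its class, 93 steps computed alike, has a median of -0.5 kcal/mol for that change, with eight of ten from -1.0 kcal/mol to +0.1 kcal/mol: this step lies at the lower edge of that span. Between B3LYP/def2-SVP and B3LYP-D3(BJ)/def2-SVP the class's median move is small, -0.5 kcal/mol: on a next step of this class computed alike it is the allowance that counts: 0.6 kcal/mol around the barrier at B3LYP/def2-SVP with the median added, as in eight of ten or more of these steps. On this step itself 9.3 kcal/mol with the median added gives 8.8 kcal/mol, 0.5 kcal/mol from the 8.3 kcal/mol at B3LYP-D3(BJ)/def2-SVP: within that allowance; taken as it is, the barrier at B3LYP/def2-SVP misses that at B3LYP-D3(BJ)/def2-SVP by 1.0 kcal/mol; this step is itself among the 93 steps counted.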